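Which bonds have to be made and broken in `c1ccc([C:9](/[CH:5]=[CH:2]\[CH:1]=[CH2:7])=[CH2:3])nc1>>c1ccc([C:9]2=[CH:5][CH:2]=[CH:1][CH2:7][CH2:3]2)nc1`?

As drawn, from left to right, this step is a 6 pi electrocyclic ring closure.

One bond forms, C7-C3, and none breaks outright. The double bonds C7-C1, C2-C5 and C9-C3 each drop to a single bond. The single bonds C1-C2 and C5-C9 each rise to a double bond. That is six bonds in all, and each of them lies among the same six carbon atoms.

What is the reactant? It is an open chain of those six carbon atoms, running C3, C9, C5, C2, C1, C7, with double and single bonds in alternation. C3 and C7 stand at opposite ends of this chain, linked through the four atoms C9, C5, C2 and C1. At the central double bond, between C5 and C2, the drawn structure places C9 and C1 cis to each other.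

What sits at the reacting atoms? C3 and C7 are methylene ends, each bearing two hydrogens. C5, C2 and C1 each bear one hydrogen. C9 bears no hydrogen; it carries the one substituent of the chain, a pyridine ring bound through the carbon next to the ring nitrogen. None of the bonds of the pyridine ring stands among those that change.

What is new in the product? The C7-C3 bond closes a ring of six carbon atoms, a cyclohexadiene, with its double bonds between C9 and C5 and between C2 and C1. C3 and C7 are now ring methylene groups bonded to each other, and C9 is a ring atom bearing the pyridine ring.

On geometries from B3LYP-D3(BJ)/def2-SVP throughout: electronic energies in the gas phase, with barriers from the reactant at its lowest located minimum. At B3LYP-D3(BJ)/def2-SVP this step's barrier is 23.3 kcal/mol, at B3LYP-D3(BJ)/def2-TZVP 24.4 kcal/mol: a move by +1.1 kcal/mol. Over 171 steps of the class, computed alike, that change has a median of +0.6 kcal/mol; its middle eight tenths run from +0.1 kcal/mol to +1.0 kcal/mol: this step lies over the upper end of that span. For a next step of this class computed alike: add the class's median to the barrier at B3LYP-D3(BJ)/def2-SVP and allow for 0.5 kcal/mol: so near the sum came to the barrier at B3LYP-D3(BJ)/def2-TZVP in eight of ten or more of these steps. This step's own sum, 23.9 kcal/mol, misses its barrier at B3LYP-D3(BJ)/def2-TZVP by 0.5 kcal/mol: within the allowance.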